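The forecaster could see two drawn molecules, the list of bonds that change, the method and the medium, and the questions put to it. It could see no energy, no optimised geometry and no population analysis. The whole step is `C1CC1[N+:8](=[CH2:5])[O-:1].NC(=O)[CH:6]=[CH2:2]>>NC(=O)[C@H:6]1[O:1][N:8](C2CC2)[CH2:5][CH2:2]1`. As to who is who, partner A is `[CH2:5]=[N+:8]([O-:1])C1CC1`, which bears O1, C5 and N8, and partner B is `[CH2:2]=[CH:6]C(N)=O`, which bears C2 and C6. Read off the drawing, C5-C2 forms and O1-C6 forms. The ring of the product contains five atoms, C6 carries the amide group, and N8 carries the cyclopropyl group.

From these structures the forecaster reasoned toward a barrier and toward a picture of the saddle point. The forecaster argued that the amide group on C6 should draw density out of the alkene and leave C2 as the end most open to attack. It reasoned that the cyclopropyl group on N8 should make the other molecule a good source of electrons. The filled orbital of that molecule was therefore expected to mix chiefly with the empty orbital of the alkene. The forecaster inferred that the carbon-carbon contact should be the tighter of the two at the saddle point, and that the oxygen-carbon contact should be the longer one. The forecaster judged that additions of this type should cost little, and it reasoned that counting from the preformed complex should add something to that cost. As to position along the path, the saddle point was expected to be central.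

The geometry of the optimised saddle point comes first, where the reacting atoms form a ring of five atoms in an endo arrangement, with the amide carbonyl group s-cis to the reacting double bond beside it. The carbon-carbon contact appears there as C5-C2 at 2.06 Å at the transition state. The forecast of 2.20 Å for C5-C2 came out 0.14 Å too long, which counts as a hit. The oxygen-carbon contact of the same structure appears as O1-C6 at 2.24 Å. For this second distance, the forecast of 2.40 Å for O1-C6 came out 0.16 Å too long.

How much bonding these distances carry is a separate question and needs a convention: the charges are IAO charges and the bond orders are of Wiberg's kind, in the IAO basis, at B3LYP-D3(BJ)/def2-SVP. By that analysis, C5-C2 stands at 48% of its change in bond order at the transition state, and O1-C6 stands at 29% of its change in bond order. In addition, the two forming bonds have made 38% of their change in bond order on average. On the position of the saddle point, the blind forecast that the transition state would be central does not hold: the saddle point is early.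

The orbital energies of the separate molecules are also available, and the gap from the HOMO of partner B to the LUMO of partner A at B3LYP-D3(BJ)/def2-SVP, 6.1 eV, is larger than the gap from the HOMO of partner A to the LUMO of partner B at B3LYP-D3(BJ)/def2-SVP, 5.0 eV.

The energy remains. A statement of convention precedes it: what follows is electronic energy at ωB97M-V/def2-TZVP on geometries from B3LYP-D3(BJ)/def2-SVP in the gas phase wherever nothing else is named, with each barrier counted from the complex of the two partners. The distortion analysis gives an electronic distortion energy of partner A of 18.1 kcal/mol at B3LYP-D3(BJ)/def2-SVP in the gas phase. For the alkene it gives an electronic distortion energy of partner B of 8.1 kcal/mol at B3LYP-D3(BJ)/def2-SVP in the gas phase. Set against these stands an electronic interaction energy of -21.7 kcal/mol between the two distorted partners at the transition state at B3LYP-D3(BJ)/def2-SVP in the gas phase. The calculation also has a barrier in electronic energy above the separated molecules at B3LYP-D3(BJ)/def2-SVP in the gas phase that comes to 4.6 kcal/mol. Between the two minima the path spans a reaction energy of -27.0 kcal/mol in electronic energy between the minima at the two ends of the path at ωB97M-V/def2-TZVP//B3LYP-D3(BJ)/def2-SVP in the gas phase. The climb from the complex is a barrier in electronic energy above the complex of the two partners at ωB97M-V/def2-TZVP//B3LYP-D3(BJ)/def2-SVP in the gas phase that comes to 17.5 kcal/mol. The blind forecast of 14.0 kcal/mol for the barrier in electronic energy above the complex of the two partners at ωB97M-V/def2-TZVP//B3LYP-D3(BJ)/def2-SVP in the gas phase came out 3.5 kcal/mol too low.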